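`CC(C)Oc1ccc([CH2:5][c:3]2[n:6][o:2][c:7](=O)[o:9]2)cc1`

As drawn, the methylene carbon C5 has two carbon neighbours, a benzene ring that carries an isopropoxy group in the para position and C3 of a five-membered ring: `CC(C)Oc1ccc([CH2:5][c:3]2[n:6][o:2][c:7](=O)[o:9]2)cc1>>CC(C)Oc1ccc([CH2:5][N:6]=[C:3]=[O:9])cc1.O=[C:7]=[O:2]`. The step drawn here, read from left to right, is a loss of carbon dioxide from a dioxazolone to an isocyanate (the Lossen type).

The five ring atoms of the reactant, taken in order around the ring, are C3, N6, O2, C7 and O9. C3 bears the methylene carbon C5 and has N6 and O9 as its ring neighbours. N6 carries no substituent, and its ring neighbours are C3 and O2. C7 stands between O2 and O9 and carries an exocyclic carbonyl oxygen, which has no label and stays on C7 across the step. The isopropoxy group and the benzene ring hold none of the bonds that change.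

Three bonds break: C5-C3, N6-O2 and C7-O9. One bond forms: C5-N6. In the same step, C3-O9 rises to a double bond, and O2-C7 rises to a double bond. The cuts at N6-O2 and C7-O9 divide the ring into two sets of atoms: one holds C3, N6 and O9, and the other holds O2 and C7.

What is new in the products is the attachment of the methylene carbon to nitrogen. In the isocyanate `CC(C)Oc1ccc([CH2:5][N:6]=[C:3]=[O:9])cc1`, C5 bears N6, and C3 bears N6 and O9 and no carbon. In `O=[C:7]=[O:2]`, C7 bears O2 and the unlabelled oxygen.

Counted from the reactant at its lowest located minimum; in this class one molecule passes through the saddle point; all at B3LYP-D3(BJ)/def2-SVP in the gas phase, the geometries and harmonic frequencies too. Added here is the change in zero-point energy, the energy that a molecule's vibrations keep even at absolute zero. The barrier goes from 36.7 kcal/mol in electronic energy to 33.5 kcal/mol with zero-point energy: by -3.2 kcal/mol. 233 reactions counted for the class: a median correction of -3.2 kcal/mol, four in five between -3.3 kcal/mol and -3.0 kcal/mol. A margin of 0.2 kcal/mol around the electronic barrier less 3.2 kcal/mol took in at least four in five of these reactions: keep it for a further reaction. For this reaction the median correction gives 33.5 kcal/mol, the computed barrier 33.5 kcal/mol: a gap of 0.0 kcal/mol, inside the margin.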